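When `CSO` adds across the triple bond of `C#CCOC`, which of the two carbons of that bond takes the sulfur?

The labelled structures show what the choice involves. In `COC[C:7]#[CH:2]` the triple bond joins C7, which carries the methoxymethyl group, to C2, the terminal carbon, which carries one hydrogen. In `C[S:8][OH:4]` the sulfur S8 holds a methyl group and O4, and O4 holds H4.

One path is drawn as `COC[C:7]#[CH:2].C[S:8][OH:4]>>COC[C:7](=[CH2:2])[S@@:8](C)=[O:4]`. Here C7-S8 forms, C2-H4 forms and O4-H4 breaks, and the product is `C=C(COC)[S@@](C)=O`. The rival path is drawn as `COC[C:7]#[CH:2].C[S:8][OH:4]>>COC/[CH:7]=[CH:2]/[S@@:8](C)=[O:4]`. Here the partners are exchanged: C2-S8 forms, C7-H4 forms and O4-H4 breaks, and the product is `COC/[CH:7]=[CH:2]/[S@@:8](C)=[O:4]`. On each path two bonds form, one breaks, C2-C7 drops to a double bond, and O4-S8 rises to a double bond. The fork therefore comes down to which carbon receives S8 and which receives H4.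

To follow the bonds along each path, note that the bond orders are of Wiberg's kind, in the IAO basis and the charges are IAO charges, at B3LYP-D3(BJ)/def2-SVP. How far has each new bond come at the transition state that carries S8 toward C7? In the calculation, C7-S8 has made 44% of its change in bond order at the transition state of the sulfur at more substituted carbon path, and C2-H4 has made 38% of its change in bond order. And what of H4 on its way between oxygen and carbon? At the transition state of the sulfur at more substituted carbon path, O4-H4 and C2-H4 are about equally far along.

The same two questions go to the path that carries S8 toward C2. Here C2-S8 has made 49% of its change in bond order at the transition state of the sulfur at less substituted carbon path, and C7-H4 has made 33% of its change in bond order. Set against each other, at the transition state of the sulfur at less substituted carbon path, C7-H4 is less advanced than C2-S8. For the hydrogen in transit, O4-H4 and C7-H4 are about equally far along at the transition state of the sulfur at less substituted carbon path.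

How high does each path reach from the two starting molecules? Energies enter here: unless the sentence names something else, read every energy as electronic energy at ωB97M-V/def2-TZVP on geometries from B3LYP-D3(BJ)/def2-SVP in the gas phase and every barrier as measured from the separated molecules. The calculation finds that the barrier in electronic energy above the separated molecules at ωB97M-V/def2-TZVP//B3LYP-D3(BJ)/def2-SVP in the gas phase on the sulfur at less substituted carbon path, 12.9 kcal/mol, and that on the sulfur at more substituted carbon path, 12.0 kcal/mol, are about the same.

Can the two paths be told apart on these barriers? As a gap, the barrier in electronic energy above the separated molecules at ωB97M-V/def2-TZVP//B3LYP-D3(BJ)/def2-SVP in the gas phase of the sulfur at more substituted carbon path and that of the sulfur at less substituted carbon path lie 0.9 kcal/mol apart, which counts as about the same. On that footing, the sulfur at more substituted carbon path and the sulfur at less substituted carbon path lie too close to name a winner.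

And the two products, once relaxed? The reaction energy in electronic energy between the separate, relaxed molecules of the two sides at ωB97M-V/def2-TZVP//B3LYP-D3(BJ)/def2-SVP in the gas phase on the sulfur at less substituted carbon path, -33.1 kcal/mol, and that on the sulfur at more substituted carbon path, -33.1 kcal/mol, are about the same.

What do the two transition states have in common? The two paths are about the same in the share of its change in bond order that O4-H4 has made, the charge on O4 and the charge on H4, all at the transition state.

The next question concerns the charges on the two carbons of the former triple bond and on sulfur. The optimised structure for the path that takes sulfur to C7 has -0.36 e on C2 at the transition state of the sulfur at more substituted carbon path, -0.05 e on C7 and 0.62 e on S8. The path that takes sulfur to C2 has -0.20 e on C7 at the transition state of the sulfur at less substituted carbon path, -0.23 e on C2 and 0.64 e on S8.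

One question remains: what do the barriers look like at the level that supplied the geometries? There, the barrier in electronic energy above the separated molecules at B3LYP-D3(BJ)/def2-SVP in the gas phase on the sulfur at more substituted carbon path, 6.1 kcal/mol, is lower than that on the sulfur at less substituted carbon path, 7.3 kcal/mol.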